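Notes on one fork: the starting structures are the same on both paths, and what differs is which end of one molecule meets which end of the other. The two molecules are `CC[C:7](C)=[N+:1]=[N-:9]` and `C[C:2]#[C:3]CCC`. In the first, C7 carries a methyl and an ethyl group and is bonded to N1, and N1 is bonded to the end nitrogen N9. In the second, the triple bond C3-C2 has a propyl group on C3 and a methyl group on C2. C7 and N9 are the two ends of the three-atom unit, C3 and C2 are the two ends of the triple bond, and there are two ways to pair them.

Path 2 is drawn as `CC[C:7](C)=[N+:1]=[N-:9].CCC[C:3]#[C:2]C>>CCC[C:3]1=[C:2](C)[N:9]=[N:1][C@@:7]1(C)CC`. Here C7-C3 forms and N9-C2 forms. Read around its ring: C7, then C3 with the propyl group, then C2 with the methyl group, then N9, then N1.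

Path 1 is drawn as `CC[C:7](C)=[N+:1]=[N-:9].CCC[C:3]#[C:2]C>>CCC[C:3]1=[C:2](C)[C@@:7](C)(CC)[N:1]=[N:9]1`. Here the pairing is swapped: C7-C2 forms and N9-C3 forms. Read around this ring: C7, then C2 with the methyl group, then C3 with the propyl group, then N9, then N1.

Each product is a five-membered ring, and every atom of both starting structures ends up in it. On either path C7-N1 drops to a single bond, and C3-C2 goes from triple as drawn at the start to double as drawn in the ring. The rings hold the same atoms and the same groups, and what changes is which end of the triple bond sits next to C7. At the transition state of each path the reacting atoms form a ring of five atoms.

Open questions: how far have the new bonds come at each transition state, how high is each barrier, and does swapping the pairing open a gap between the paths?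

Convention for the bond changes: by bond order is meant the Wiberg bond order in the IAO basis, at B3LYP-D3(BJ)/def2-SVP. Take path 2. In the calculation, C7-C3 has covered 28% of the way to its product bond order at the transition state of path 2, and N9-C2 has covered 23% of the way to its product bond order. Now the swapped pairing on path 1: here C7-C2 has covered 27% of the way to its product bond order at the transition state of path 1, and N9-C3 has covered 23% of the way to its product bond order. As for where these saddle points sit along the way, the transition state is early in both paths.

Now the energies, with one convention for the rest of these notes: unless something else is named, an energy here is an electronic energy at ωB97M-V/def2-TZVP on geometries from B3LYP-D3(BJ)/def2-SVP in the gas phase and a barrier is counted from the separated molecules. For the heights of the two saddle points, the calculation has it that the barrier in electronic energy above the separated molecules at ωB97M-V/def2-TZVP//B3LYP-D3(BJ)/def2-SVP in the gas phase on path 1, 15.5 kcal/mol, and that on path 2, 15.4 kcal/mol, are about the same. Written as a gap, the barrier in electronic energy above the separated molecules at ωB97M-V/def2-TZVP//B3LYP-D3(BJ)/def2-SVP in the gas phase of path 2 and that of path 1 lie 0.1 kcal/mol apart, which counts as about the same. The verdict for these notes: path 2 and path 1 lie too close to name a winner.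

What about the transition states themselves, how do they compare in bond change? Here the two paths are about the same in the mean share of their change in bond order that the two forming bonds have made and the synchronicity, all at the transition state.

And the two rings at the end of each path? Computed, the reaction energy in electronic energy between the separate, relaxed molecules of the two sides at ωB97M-V/def2-TZVP//B3LYP-D3(BJ)/def2-SVP in the gas phase on path 1, -60.7 kcal/mol, and that on path 2, -59.8 kcal/mol, are about the same.

One more line on the same two saddle points: the barrier in electronic energy above the separated molecules at B3LYP-D3(BJ)/def2-SVP in the gas phase on path 1, 12.5 kcal/mol, and that on path 2, 12.5 kcal/mol, are about the same.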